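What changes in this step, how high is its barrier, and what margin do I keep on a further step of the same kind?

Start with the drawing, `C[CH2:8][NH:3]/[C:9](O)=[N:5]/N>>[H]/[N:3]=[C:9](\O)[N:5](N)[CH2:8]C`: the nitrogen N3 carries an ethyl group through its methylene carbon C8 and one hydrogen, the nitrogen N5 carries an amino group, and C9 between them carries a hydroxyl group.

What changes in this step is this: a carbon-nitrogen bond forms, a carbon-nitrogen bond breaks, a carbon-nitrogen single bond becomes a double bond and a carbon-nitrogen double bond becomes a single bond; the class of this step holds steps that start from one molecule, taken from a public data set and computed anew, that share one pattern of such changes with it.

The sorting looks at the changing bonds and at which of them share an atom, at nothing beyond in the molecule; the members hold up to 9 non-hydrogen atoms.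

Now take the step atom by atom. The reactant is one open-chain molecule with no ring in it. C9 is joined to N3 by a single bond and to N5 by a double bond, and N5 has no hydrogen of its own. The carbon that changes its nitrogen is C8: the new bond C8-N5 forms and C8-N3 breaks. In the same step N3-C9 rises to a double bond and C9-N5 drops to a single bond. At the saddle point the reacting atoms C8, N3, C9 and N5 form a ring of four atoms. The product is again one open-chain molecule: N5 now bears the ethyl group beside its amino group, with three single bonds, and N3 bears one hydrogen and its new double bond.

In this class one molecule passes through the saddle point; its barriers here are measured from the minimum at the reactant end of the path, at B3LYP-D3(BJ)/def2-SVP, gas phase, on that level's own geometries and harmonic frequencies.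

The zero-point energy is the vibrational energy left at absolute zero; the saddle point's share less the starting point's is added to the electronic barrier.

This step has an electronic barrier of 73.9 kcal/mol; with zero-point energy it stands at 71.2 kcal/mol: a correction of -2.7 kcal/mol.

76 of this class's steps give a median correction of -2.2 kcal/mol; their middle four fifths span -3.1 kcal/mol to -1.5 kcal/mol; the step told here lies inside that range.

With only the electronic barrier of a further step in hand: take off 2.2 kcal/mol, keep 0.9 kcal/mol as margin; at least four of five counted steps lay inside.

On this step the rule predicts 71.7 kcal/mol, the calculation finds 71.2 kcal/mol, 0.5 kcal/mol away, inside the margin.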